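Seeing `c1c[c:5](OCCC)[cH:9][cH:7]c1-c1cc(c2c(s1)cccc2)=O.[CH3:4]>>c1c2c(ccc1)c(cc(s2)C1[CH:7][C@H:9]([CH3:4])[C:5](OCCC)=CC=1)=O`, the forecaster thought of a ring radical in the product, with the unpaired electron spread over the two ring carbons flanking C9 and the carbon para to it. The change drawn is an attack of a small carbon radical at a ring carbon of a six-membered aromatic ring. In the substrate C9 carries a hydrogen and is bonded to C5 and C7. C5 carries the oxygen of the propoxy group, and C7 is joined to the ring carbon that bears the sulfur-containing ring system. C9-C4 forms between C9 and the methyl carbon. The product as drawn has both hydrogen and methyl on C9, two carbon-carbon double bonds in the six-membered ring and the radical centre on C7.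

The forecaster reasoned that the oxygen on C5 would sit on a spin-bearing position and give stabilisation through its lone pair. The heteroaryl group was thought to sit on a node and to act mainly as a mild inductive and polar influence. The forecaster expected an exothermic step because a strong carbon-carbon sigma bond would form. The forecaster reasoned that a real intrinsic barrier would remain. The forecaster estimated from the electronic barrier for methyl addition to a simple benzene ring. The alkoxy group should lower that barrier only slightly. Methyl was thought to be nearly neutral in polarity, so substituent effects should be weak. Going from two separated species to one should cost translational and rotational entropy, and that cost should add to the free energy barrier. The forecaster judged the transition state to be somewhat early. The forming bond C9-C4 should then stand beyond a normal single bond.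

For what comes next, counting starts at the separate molecules, with gas-phase free energy (low modes treated after Grimme, 1 atm and 298 K). Behind both energies and geometries stands a neural network potential named OrbMol v2.

Around C9, the substrate has a C5-C9 length of 1.40 Å at the path's start and C9-C7 at 1.38 Å in the path's first minimum. The product, where both are drawn as single bonds, has a C5-C9 length of 1.50 Å at the end of the path and C9-C7 at 1.50 Å at the product end of the path. Between these two pictures stand C5-C9 at 1.42 Å at the saddle and C9-C7 at 1.40 Å at the transition state. The new bond appears with C9-C4 at 2.19 Å in the transition state. The forecast of 2.27 Å for C9-C4 came out 0.08 Å too long. The drawn product has a C9-C4 separation of 1.54 Å at the path's product end.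

Now the energies. This step has a -4.8 kcal/mol reaction energy between the isolated, relaxed molecules of the two sides. It carries a barrier of 18.9 kcal/mol. The blind forecast of 16.5 kcal/mol for the barrier was 2.4 kcal/mol too low. The path was traced from a single starting conformer. The potential was trained to match ωB97M-V with def2-TZVPD. A fit to DFT on steps of this kind raised the energy of the separated reactants by four tenths of a kcal/mol.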